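Step as drawn, for later reference: `CO[C@H]1[C@H]([OH:8])[C@@H](O)[C@H](OCc2cc3cc(O)cc(O)c3c(=O)o2)O[C@@H]1CO.CC(C)[C:5](=O)[n+:7]1ccc(N2CCCC2)cc1.CC(=O)[O-:3]>>CO[C@H]1[C@H]([O:8][C:5](=O)C(C)C)[C@@H](O)[C@H](OCc2cc3cc(O)cc(O)c3c(=O)o2)O[C@@H]1CO.CC(=O)[OH:3].c1c[n:7]ccc1N1CCCC1`. On the substrate, O8 is a ring hydroxyl oxygen carrying H8. One neighbouring ring carbon bears the methoxy group and the other bears a free hydroxyl. The substrate has other hydroxyl groups too, one on its hydroxymethyl group and two on its fused lactone unit, and the drawn product leaves all of them unchanged. C5 is the carbonyl carbon of the isobutyryl group: it holds the carbonyl oxygen and an isopropyl group, and its remaining bond goes to N7, the positively charged ring nitrogen. The pyrrolidine nitrogen stands on the ring position opposite N7. O3 is the negatively charged oxygen of the acetate.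

In kind, the step is an acyl transfer from an acyl pyridinium ion to an alcohol, with a carboxylate taking the proton.

At the acyl carbon, O8-C5 forms and C5-N7 breaks. At the hydrogen, O8-H8 breaks and H8-O3 forms. In the products, N7 is a neutral ring nitrogen, O8 is an ester oxygen and O3 belongs to acetic acid.

Open questions for the saddle point. How close is O8 to C5 there? How long is C5-N7? Is H8 closer to O8 or to O3?

The optimised transition state has O8-C5 at 2.01 Å and H8-O3 at 1.14 Å and C5-N7 at 1.52 Å and O8-H8 at 1.29 Å at the transition state. For the bonds that break, the calculation shows C5-N7 measuring 1.46 Å at the path's reactant end and O8-H8 at 1.00 Å in the path's first minimum. For the bonds that form, it has O8-C5 of length 1.36 Å at the product end of the path and H8-O3 at 0.99 Å in the path's last minimum.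

Lengths alone leave out how much bonding each pair of atoms has at that geometry. A note on terms: bond orders are Wiberg values, taken from GFN2-xTB. The new bonds show a bond order of 0.29 for O8-C5 at the saddle and a bond order of 0.53 for H8-O3. The bonds that break show a bond order of 0.84 for C5-N7 and a bond order of 0.29 for O8-H8.

Now the energies.

Gas-phase electronic energy is meant, counted from the path's first minimum; in that minimum the molecules form a single complex.

Energies and geometries are those of OrbMol v2, a neural network potential. The potential was trained to match ωB97M-V with def2-TZVPD. Electronic energies were corrected by a small network taught on related steps at the potential's target DFT level.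

How high is this saddle point? The step comes out with a 10.0 kcal/mol barrier. And where does the step finish? For the balance of the step, the computation returns a -17.5 kcal/mol reaction energy, from the first minimum to the last, where the products lie together as one complex. Just one starting conformer and arrangement of the partners was followed. The electronic energies hold no zero-point energy, and a hydrogen moves in this step. The drawing leaves out a hydrogen bond from a hydroxyl hydrogen that stays on its atom to an oxygen (two bonds from O3), present at all three points. Not drawn is a hydrogen bond at the end, from the former H8 to a bridging oxygen (four bonds from O8). The path ends with the pyridine off the carbon, and a shallow adduct in between cannot be ruled out at the reference level.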